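`N[CH:6]=[O:5].[H]/N=[CH:8]/[NH:7]N`

Here N7-C6 is a new bond, C8-O5 is a new bond and N7-C8 breaks, in this reaction: `N[CH:6]=[O:5].[H]/N=[CH:8]/[NH:7]N>>[H]/N=[CH:8]/[O:5][CH:6](N)[NH:7]N`. Steps of two public data sets, computed anew, with the same pattern of forming, breaking and order-changing bonds between the same elements make up its class.

One molecule is formamide. C6 is its carbonyl carbon: it carries one hydrogen and an amino group, and it is double-bonded to O5. The other molecule is an open chain of three nitrogens and one carbon. At one end stands an imine nitrogen that bears a hydrogen and is double-bonded to C8. C8 carries one hydrogen and a single bond to N7. N7 carries one hydrogen and a terminal amino group. Neither molecule has a ring or a formal charge as drawn.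

The job is a swap of partners. N7 has to part from C8 and take up C6, while O5 has to take up C8. C6-O5 drops to a single bond. At the saddle point the reacting atoms N7, C6, O5 and C8 form a ring of four atoms. The imine group on C8, the amino group on C6 and the terminal amino group on N7 all stay as drawn, and no hydrogen changes its place.

What is new in the product is an oxygen bridge: O5 now links C6 and C8. C6 is a saturated carbon bearing hydrogen, the amino group, O5 and N7, and C8 bears O5 where it held N7.

The geometries come from B3LYP-D3(BJ)/def2-SVP; the barriers, electronic energies in the gas phase, count from the separated molecules. From M06-2X/def2-TZVP to ωB97M-V/def2-TZVP this step's barrier goes from 50.7 kcal/mol to 50.3 kcal/mol: by -0.4 kcal/mol. For that change the class's median is -1.0 kcal/mol over 121 steps computed alike; eight of ten lie between -2.4 kcal/mol and -0.1 kcal/mol; this step lies inside that span. In eight of ten or more of these steps the class's median, added to the barrier at M06-2X/def2-TZVP, gave the barrier at ωB97M-V/def2-TZVP to within 1.4 kcal/mol: on a next step of the class computed alike allow for that much. For this step the sum is 49.7 kcal/mol and the barrier at ωB97M-V/def2-TZVP 50.3 kcal/mol: 0.6 kcal/mol apart, within the allowance; without the median added the miss is 0.4 kcal/mol; this step is one of the 121 steps counted.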